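One pair of starting structures, two rival paths. The dipole `C[N+:7](=[CH2:6])[CH2-:3]` and the alkene `C[C:1](C1CCC1)=[CH2:2]` can combine by an endo path or by an exo path, and both paths lead to the same drawn product, `CN1CC[C@](C)(C2CCC2)C1`. The reaction as drawn is `C[N+:7](=[CH2:6])[CH2-:3].C[C:1](C1CCC1)=[CH2:2]>>C[N:7]1[CH2:6][CH2:2][C@:1](C)(C2CCC2)[CH2:3]1`.

Begin with the dipole. N7 carries a methyl group and two carbon neighbours, C6 and C3; N7 bears the positive formal charge, C3 bears the negative one, and C6-N7 is drawn double. In the alkene, C2 is a terminal methylene, C1 carries a methyl group and a four-membered ring, and C2-C1 is drawn double.

Each end of the dipole must find a partner: C6 bonds to C2, and C3 bonds to C1. Two bonds form, C6-C2 and C3-C1, and a five-membered ring closes, made of N7, C6, C2, C1 and C3. C6-N7 drops to a single bond, and C2-C1 drops to a single bond. In the product, C1 is bonded to four carbon atoms.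

All of this is common to both paths. The same atoms pair up, and the fork lies in the name alone: endo or exo, at a transition state where on each path the reacting atoms form a ring of five atoms.

Several things stay open at this point. How high is the barrier on each path, counted from the one shared pair of separated molecules? Do the two paths lie apart by enough to name one of them? At each transition state, how do the two new bonds stand against each other, and how far along the path has the system come? What reaction energy belongs to each path?

Two conventions come in here. The level is ωB97M-V/def2-TZVP//B3LYP-D3(BJ)/def2-SVP in the gas phase, the energies are given in electronic energy and a barrier is counted from the separated molecules, unless something else is named. For the bonds, the charges are IAO charges and the bond orders are of Wiberg's kind, in the IAO basis, at B3LYP-D3(BJ)/def2-SVP.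

The heights of the two saddle points come next. The barrier in electronic energy above the separated molecules at ωB97M-V/def2-TZVP//B3LYP-D3(BJ)/def2-SVP in the gas phase on the exo path, 1.7 kcal/mol, and that on the endo path, 2.1 kcal/mol, are about the same. Now the gap between the two paths: the barrier in electronic energy above the separated molecules at ωB97M-V/def2-TZVP//B3LYP-D3(BJ)/def2-SVP in the gas phase of the endo path and that of the exo path lie 0.4 kcal/mol apart, which counts as about the same. On the verdict, the exo path and the endo path lie too close to name a winner.

Then the transition states themselves, one question at a time. Set side by side in their bonds and charges, the two paths are about the same in the mean share of their change in bond order that the two forming bonds have made, the charge on C6, the charge on C3, the charge on C2, the charge on C1 and the synchronicity, all at the transition state. Which of the two new bonds has come further on each path? At the endo transition state, C6-C2 and C3-C1 are about equally far along, and at the exo transition state, C6-C2 and C3-C1 are about equally far along. And where on the path do these structures lie? The transition state is early in both paths.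

The product side remains. The reaction energy in electronic energy between the separate, relaxed molecules of the two sides at ωB97M-V/def2-TZVP//B3LYP-D3(BJ)/def2-SVP in the gas phase on the exo path, -72.5 kcal/mol, and that on the endo path, -72.5 kcal/mol, are about the same. One further reading comes from the method that produced the geometries: the barrier in electronic energy above the separated molecules at B3LYP-D3(BJ)/def2-SVP in the gas phase on the exo path, -1.8 kcal/mol, and that on the endo path, -1.3 kcal/mol, are about the same.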